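We start with what the drawing gives us: `[CH2:9]=[NH+:8][CH2-:7].C[C:5]#[C:1]c1c(F)c(F)c(F)c(F)c1F>>C[C:5]1=[C:1](c2c(F)c(F)c(F)c(F)c2F)[CH2:7][NH:8][CH2:9]1`. On the left stands `[CH2:9]=[NH+:8][CH2-:7]`, with N8 between two methylene ends, C7 and C9. On the right stands `C[C:5]#[C:1]c1c(F)c(F)c(F)c(F)c1F`, where C1 carries the pentafluorophenyl group and C5 carries a methyl group. C7 joins C1 and C9 joins C5, so a ring of five atoms closes. The new bonds are C7-C1 and C9-C5. C9-N8 drops to a single bond, and the triple bond C5-C1 becomes a double bond in the ring.

Now we change one thing. The second member uses `C[C:5]#[C:1]c1ncco1`. The oxazol-2-yl group stands on C1 in place of the pentafluorophenyl group, and it is a ring of five atoms joined through the carbon between its nitrogen and its oxygen. The group we vary sits directly on an atom that takes on a new bond, and the methyl on C5 stays as it was.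

What should that do? The forecaster reasoned that the barrier would depend on how well the group on C1 could accept negative character arriving from C7. It thought that the oxazol-2-yl group would conjugate directly with the alkyne. The forecaster expected that charge to spread into the ring nitrogen. It judged the pentafluorophenyl group a largely inductive acceptor. The forecaster reasoned, mistakenly, that the ortho fluorines would twist that ring out of conjugation; on a linear alkyne they have nothing to clash with, and the ring stays conjugated. The forecaster expected the oxazol-2-yl member to have the lower barrier, and it guessed a figure for the gap.

Energies are given in electronic energy at ωB97M-V/def2-TZVP//B3LYP-D3(BJ)/def2-SVP in the gas phase and a barrier is counted from the complex of the two partners, unless something else is named. The blind forecast that the oxazol-2-yl member would have the lower barrier does not hold: the barrier in electronic energy above the complex of the two partners at ωB97M-V/def2-TZVP//B3LYP-D3(BJ)/def2-SVP in the gas phase for the pentafluorophenyl member, 4.3 kcal/mol, is lower than that for the oxazol-2-yl member, 9.0 kcal/mol. On the size of the gap, the blind forecast of 1.5 kcal/mol for the gap by which the oxazol-2-yl member would lie below the other, both barriers taken in electronic energy above the complex of the two partners at ωB97M-V/def2-TZVP//B3LYP-D3(BJ)/def2-SVP in the gas phase, came out 6.2 kcal/mol too large. Read from one member to the other, the barrier in electronic energy above the complex of the two partners at ωB97M-V/def2-TZVP//B3LYP-D3(BJ)/def2-SVP in the gas phase of the oxazol-2-yl member lies 4.7 kcal/mol above that of the pentafluorophenyl member.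

Now we go to the board with each transition state in turn. By bond order is meant the Wiberg bond order in the IAO basis, by charge the IAO charge, at B3LYP-D3(BJ)/def2-SVP. C7-C1 ends on the carbon that bears the varied group, and we ask about that bond, then about C9-C5, then about the charges on the four carbons. The two members are about the same in the share of its change in bond order that C9-C5 has made, the share of its change in bond order that C7-C1 has made, the charge on C9, the charge on C7, the charge on C5 and the charge on C1, all at the transition state. As for the place on the path, the transition state is early in both members.

Where does each step end? The ring stands finished as `CC1=C(c2c(F)c(F)c(F)c(F)c2F)CNC1` in one member and as `CC1=C(c2ncco2)CNC1` in the other. Between these ends and their starting minima, the reaction energy in electronic energy between the minima at the two ends of the path at ωB97M-V/def2-TZVP//B3LYP-D3(BJ)/def2-SVP in the gas phase for the pentafluorophenyl member, -83.1 kcal/mol, is lower than that for the oxazol-2-yl member, -81.9 kcal/mol.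

We finish with a second pair of barriers, each stated with its own method. The pentafluorophenyl member shows a barrier for the pentafluorophenyl member of 3.1 kcal/mol in electronic energy above the complex of the two partners at B3LYP-D3(BJ)/def2-SVP in the gas phase. The oxazol-2-yl member shows a barrier for the oxazol-2-yl member of 9.9 kcal/mol in electronic energy above the complex of the two partners at B3LYP-D3(BJ)/def2-SVP in the gas phase.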